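`COc1ccccc1[C:4]1=[CH:1][CH2:6][C:9](=[O:7])[CH2:3]1`

Let us start with what has to go. Two bonds must break, C6-C9 and C3-C9, and both belong to C9, the carbonyl carbon. No new bond forms between atoms that were apart. The remaining changes are changes of order: C6-C1 rises to a double bond, C4-C3 rises to a double bond, C1-C4 drops to a single bond, and C9-O7 ends as the triple bond of carbon monoxide.

On the board we have `COc1ccccc1[C:4]1=[CH:1][CH2:6][C:9](=[O:7])[CH2:3]1`, a ring of five atoms: C4, C1, C6, C9 and C3. C4 carries the aryl group, and the methoxy group stands on the neighbouring carbon of that benzene ring. C9 sits between the two methylene carbons, C6 and C3. Take C9 and O7 away and the four remaining ring carbons make an open chain, the diene `[CH2:6]=[CH:1][C:4](=[CH2:3])c1ccccc1OC`, with the aryl group still on C4.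

The saddle point for this step and the minima on both sides are optimised at B3LYP-D3(BJ)/def2-SVP, and every other level is a single point on those geometries. So we have three questions. How high is the saddle point? How far does that number differ from level to level? What does the reaction energy come to at each level?

Before we write a number on the board, we need one convention: barriers are counted from the reactant at its lowest located minimum; unless something else is named they are given in electronic energy, in the gas phase, at B3LYP-D3(BJ)/def2-SVP.

We take the shifts in turn, beginning with the level that has its own functional. In electronic energy in the gas phase, the change from B3LYP-D3(BJ)/def2-SVP to ωB97M-V/def2-TZVP//B3LYP-D3(BJ)/def2-SVP raises the barrier, counted from the reactant at its lowest located minimum, by 1.5 kcal/mol. Next on the board, in electronic energy in the gas phase, the change from B3LYP-D3(BJ)/def2-SVP to ωB97X-D/6-311+G(d,p)//B3LYP-D3(BJ)/def2-SVP raises the barrier, counted from the reactant at its lowest located minimum, by 4.3 kcal/mol. Keeping that functional and taking the other basis set, in electronic energy in the gas phase, the change from B3LYP-D3(BJ)/def2-SVP to ωB97X-D/def2-TZVP//B3LYP-D3(BJ)/def2-SVP raises the barrier, counted from the reactant at its lowest located minimum, by 4.1 kcal/mol.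

Now for the heights themselves, with the geometry's own level at the head and the others in the same order: the barrier in electronic energy above the reactant at its lowest located minimum in the gas phase, always with the saddle point and the minima on both sides as optimised at B3LYP-D3(BJ)/def2-SVP, comes to 54.7 kcal/mol at B3LYP-D3(BJ)/def2-SVP, 56.2 kcal/mol at ωB97M-V/def2-TZVP, 59.1 kcal/mol at ωB97X-D/6-311+G(d,p) and 58.9 kcal/mol at ωB97X-D/def2-TZVP.

That leaves the other side of the saddle point, the diene and carbon monoxide as separate molecules. For the ring giving up C9 and O7, we begin with a reaction energy in electronic energy between the separate, relaxed molecules of the two sides at B3LYP-D3(BJ)/def2-SVP in the gas phase that comes to 32.6 kcal/mol. The next entry on our list is a reaction energy in electronic energy between the separate, relaxed molecules of the two sides at ωB97M-V/def2-TZVP//B3LYP-D3(BJ)/def2-SVP in the gas phase that comes to 26.2 kcal/mol. Then we write down a reaction energy in electronic energy between the separate, relaxed molecules of the two sides at ωB97X-D/6-311+G(d,p)//B3LYP-D3(BJ)/def2-SVP in the gas phase that comes to 30.4 kcal/mol, and the list closes with a reaction energy in electronic energy between the separate, relaxed molecules of the two sides at ωB97X-D/def2-TZVP//B3LYP-D3(BJ)/def2-SVP in the gas phase that comes to 29.5 kcal/mol.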